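What does the drawing put on the reacting atoms? The step as drawn is `c1cc(-[c:12]2[cH:10][cH:3][c:7]([O:6][CH2:1][CH:2]=[CH2:4])[cH:9][cH:5]2)ccn1>>c1cc([C:12]2=[CH:10][C@H:3]([CH2:4][CH:2]=[CH2:1])[C:7](=[O:6])[CH:9]=[CH:5]2)ccn1`. O6 stands on ring carbon C7 and carries an allyl chain through C1, with the double bond between C2 and C4. C3 is a ring carbon next to C7 and bears one hydrogen. C12 stands opposite C7 in the ring and bears a pyridine ring. What has to change? C3-C4 forms and O6-C1 breaks, the allyl double bond moves from C2-C4 to C1-C2, and the product shows a carbonyl on C7 and a tetrahedral C3.

The step drawn here, read from left to right, is a Claisen-type [3,3]-sigmatropic rearrangement of an allyl vinyl or allyl aryl ether, sulfide or amine.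

What should this cost? From the structures one would expect the barrier to be set mainly by what the benzene ring gives up. The new carbonyl should repay that only in part. The forecaster judged the pyridine ring a mild acceptor and expected it to shift the barrier only slightly. And the end of the path? The forecaster reasoned that the loss of the benzene ring should leave the product above the reactant. It expected the new carbon-oxygen double bond to offset part of that, with the pyridine ring helping a little.

What must be fixed before any number can mean anything? The setting, unless another is named: electronic energy, ωB97M-V/def2-TZVP//B3LYP-D3(BJ)/def2-SVP, the gas phase, with a barrier measured from the reactant at its lowest located minimum.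

How high is the saddle point, then? The climb comes out as a 40.9 kcal/mol barrier above the reactant at its lowest located minimum, in electronic energy at ωB97M-V/def2-TZVP//B3LYP-D3(BJ)/def2-SVP in the gas phase. The blind forecast of 33.0 kcal/mol for the barrier in electronic energy above the reactant at its lowest located minimum at ωB97M-V/def2-TZVP//B3LYP-D3(BJ)/def2-SVP in the gas phase came out 7.9 kcal/mol too low.

Is that the barrier, or one of several? The next kind of energy shows a 39.4 kcal/mol barrier above the reactant at its lowest located minimum, in electronic energy with zero-point energy at ωB97M-V/def2-TZVP//B3LYP-D3(BJ)/def2-SVP in the gas phase. Then comes a 39.1 kcal/mol barrier above the reactant at its lowest located minimum, in enthalpy at ωB97M-V/def2-TZVP//B3LYP-D3(BJ)/def2-SVP in the gas phase. The step onward brings a 40.4 kcal/mol barrier above the reactant at its lowest located minimum, in free energy (harmonic, 1 atm) at ωB97M-V/def2-TZVP//B3LYP-D3(BJ)/def2-SVP in the gas phase. The standard state of a free energy names the pressure or the concentration to which that free energy refers, and for dissolved species that is a fixed concentration. What does that choice do here? The calculation shows a 40.4 kcal/mol barrier above the reactant at its lowest located minimum, in free energy (harmonic, 1 M) at ωB97M-V/def2-TZVP//B3LYP-D3(BJ)/def2-SVP in the gas phase. A second treatment of the vibrations gives a 39.9 kcal/mol barrier above the reactant at its lowest located minimum, in free energy (low modes after Grimme, 1 M) at ωB97M-V/def2-TZVP//B3LYP-D3(BJ)/def2-SVP in the gas phase.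

What happens to the number under another method? Keeping the structures of the saddle point and of the minima on both sides as B3LYP-D3(BJ)/def2-SVP gave them, the barrier in electronic energy above the reactant at its lowest located minimum in the gas phase is 35.1 kcal/mol at B3LYP-D3(BJ)/def2-SVP, 40.8 kcal/mol at M06-2X/6-311+G(d,p), 42.5 kcal/mol at M06-2X/6-31G(d), 42.3 kcal/mol at M06-2X/def2-TZVP and 40.9 kcal/mol at ωB97M-V/def2-TZVP.

And a continuum around the molecule? The barrier, counted from the reactant at its lowest located minimum, falls by 1.9 kcal/mol on the way from the gas phase into a conductor-like polarizable continuum model of acetonitrile, at B3LYP-D3(BJ)/def2-SVP, in electronic energy. For the other medium, the barrier, counted from the reactant at its lowest located minimum, moves by 1.0 kcal/mol on the way from the gas phase into a conductor-like polarizable continuum model of toluene, at B3LYP-D3(BJ)/def2-SVP, in electronic energy: the two values count as about the same.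

Where does the step lead? The path ends at a reaction energy that comes to 11.6 kcal/mol between the minima at the two ends of the path, in electronic energy at ωB97M-V/def2-TZVP//B3LYP-D3(BJ)/def2-SVP in the gas phase. The two species show a reaction energy that comes to 10.2 kcal/mol between the reactant and the product, each at its lowest located minimum, in electronic energy at ωB97M-V/def2-TZVP//B3LYP-D3(BJ)/def2-SVP in the gas phase. The blind forecast of 6.0 kcal/mol for the reaction energy in electronic energy between the reactant and the product, each at its lowest located minimum at ωB97M-V/def2-TZVP//B3LYP-D3(BJ)/def2-SVP in the gas phase came out 4.2 kcal/mol too low.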